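In `COC(=O)[CH:4]=[N+:6]=[N-:1].COC[CH:8]=[CH2:5]>>COC[C@H:8]1[N:1]=[N:6][C@H:4](C(=O)OC)[CH2:5]1`, a methyl ester group sits on C4, the carbon of the diazo compound, beside a single hydrogen, and a methoxymethyl group sits on C8, the substituted carbon of the alkene, whose other end, C5, is a methylene end. The step drawn here, read from left to right, is a 1,3-dipolar cycloaddition of a diazo compound to an alkene. On the left stand two molecules: methyl diazoacetate, a chain of C4, N6 and N1 in which N6 carries a formal positive charge and N1 a formal negative charge, and allyl methyl ether, with its double bond C5-C8. On the right stands a single neutral molecule with a five-membered ring of C4, C5, C8, N1 and N6. Two bonds are new on the product side: C4-C5 joins the diazo carbon to the methylene end, and N1-C8 joins the outer nitrogen to the substituted alkene carbon. No atom leaves either partner, and no bond is gone outright: C4-N6 drops to a single bond, and C5-C8 drops to a single bond. The formal charges of N6 and N1 are absent on the product side, where these two nitrogens are joined by a double bond. C4 and C8 are stereocentres in the product, with C5 between them as the ring's methylene. Each reaction energy is taken between the separate, relaxed molecules of the two sides; electronic energies in the gas phase are used throughout; one set of geometries, optimised at B3LYP-D3(BJ)/def2-SVP, serves both levels. This step's reaction energy is -30.6 kcal/mol at B3LYP-D3(BJ)/def2-SVP and -35.5 kcal/mol at ωB97M-V/def2-TZVP; that is a shift of -4.9 kcal/mol. For this class (719 counted steps), shifts run from -7.4 kcal/mol to -4.4 kcal/mol in eight cases of ten, with a median of -5.9 kcal/mol; this step, one of those counted, lies inside that span. For a further step in this class, its reaction energy at B3LYP-D3(BJ)/def2-SVP less 5.9 kcal/mol stands for the one at ωB97M-V/def2-TZVP, allowing 1.5 kcal/mol, as far as that span reaches from the median; the margin is on the shift between the two levels alone, not on how accurate either level is. Applied to this step, the rule turns -30.6 kcal/mol into -36.5 kcal/mol (less 5.9 kcal/mol), where ωB97M-V/def2-TZVP gives -35.5 kcal/mol, a gap of 1.0 kcal/mol, inside the margin.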